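How hard is this step, and what does its transition state look like: `C[CH3:3].C[N:8](C)[C:1](=O)O>>C[NH:8]C.C[CH2:3][C:1](=O)O`?

Start with what the forecaster had in hand: the drawn structures, the list of bonds that change, and the question asked. It had none of the calculation's numbers. Partner A is `C[CH3:3]`, which bears C3 and H3, and partner B is `C[N:8](C)[C:1](=O)O`, which bears C1 and N8. Reading the drawing, C3 hands H3 over to N8 and takes up C1, which parts from N8. Two bonds form, C1-C3 and N8-H3, and two break, C3-H3 and N8-C1. The reacting atoms make a ring of four atoms at the transition state.

From there the forecaster reasoned that such a direct exchange would be very unfavourable. It thought that C3 carried no stabilising group. It argued that H3 would have to travel between two first-row atoms on a line that could not be straight. It judged that the nitrogen lone pair was tied up with the carbonyl group, and that N8-C1 should therefore be a strong bond. The forecaster concluded that nothing should lower the cost of the four-centre arrangement, and it guessed a value for the barrier. The forecaster reasoned that the bonds traded should roughly balance. It concluded that this balance and such a barrier should give a central transition state. It inferred that C3-H3 and N8-C1 would both be stretched there, and it guessed a length for each.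

Now we can open the calculation. For everything that follows, energies are given in electronic energy at ωB97M-V/def2-TZVP//B3LYP-D3(BJ)/def2-SVP in the gas phase, unless something else is named, and a barrier is counted from the complex of the two partners. The climb comes out as an 85.8 kcal/mol barrier in electronic energy above the complex of the two partners at ωB97M-V/def2-TZVP//B3LYP-D3(BJ)/def2-SVP in the gas phase. The blind forecast of 75.0 kcal/mol for the barrier in electronic energy above the complex of the two partners at ωB97M-V/def2-TZVP//B3LYP-D3(BJ)/def2-SVP in the gas phase came out 10.8 kcal/mol too low. Next comes a reaction energy in electronic energy between the minima at the two ends of the path at ωB97M-V/def2-TZVP//B3LYP-D3(BJ)/def2-SVP in the gas phase that comes to 9.1 kcal/mol. At this level and between these minima, the step lies uphill of the rough balance that the forecaster expected.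

Turn to the geometry along this path. The path runs in one stage. Take the bond that gives up the hydrogen: the optimised structures have a C3-H3 distance of 1.10 Å at the reactant end of the path and a C3-H3 distance of 1.57 Å at the transition state. The forecast of 1.40 Å for C3-H3 came out 0.17 Å too short. The bond on the other side of the ring shows an N8-C1 distance of 1.36 Å at the reactant end of the path and an N8-C1 distance of 1.57 Å at the transition state. The forecast of 1.90 Å for N8-C1 came out 0.33 Å too long. The new bonds still have to be compared with their final lengths. One pair is a C1-C3 distance of 2.18 Å and a C1-C3 distance of 1.51 Å at the product end of the path. The other pair is an N8-H3 distance of 1.19 Å at the transition state and an N8-H3 distance of 1.02 Å at the product end of the path.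

The orbitals of the separate partners come next, and the gap from the HOMO of partner B to the LUMO of partner A at B3LYP-D3(BJ)/def2-SVP, 8.4 eV, is smaller than the gap from the HOMO of partner A to the LUMO of partner B at B3LYP-D3(BJ)/def2-SVP, 10.7 eV. To follow electrons and bonds through the step we need a convention, and charges are IAO charges and bond orders are Wiberg bond orders in the IAO basis, at B3LYP-D3(BJ)/def2-SVP. Across the pair, partner A has taken up 0.05 e of charge at the transition state, and partner B has given up 0.05 e of charge at the transition state. The travelling hydrogen carries 0.11 e on H3 at the reactant end of the path and 0.28 e on H3 at the transition state. Its old partner carries -0.37 e on C3 at the reactant end of the path and -0.51 e on C3 at the transition state.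

Last comes the look of the transition state, one bond at a time. C1-C3 has covered 35% of the way to its product bond order, and N8-H3 has covered 58% of the way to its product bond order. C3-H3 has covered 73% of the way to its product bond order, while N8-C1 has covered 36% of the way to its product bond order. On average the four forming and breaking bonds stand at 50% of their change in bond order, and the step has a synchronicity of 0.80 at the transition state. The blind forecast that the transition state would be central holds: the transition state is central.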